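The drawn structures set the question: `c1ccc(c2c(Cc3ccc(cc3)OC[C:7]#[CH:6])cn(c12)[C@H]1[C@@H]([C@@H](O)[C@H](O)CO1)O)Cl.[N+:5](=[N-:2])=[N:4]Cc1ccc(cc1)F>>c1c2n(cc(Cc3ccc(OC[c:7]4[cH:6][n:2][n:5][n:4]4Cc4ccc(F)cc4)cc3)c2c(Cl)cc1)[C@H]1[C@@H]([C@H]([C@@H](CO1)O)O)O`. The drawing shows a cycloaddition of an azide to a terminal alkyne that gives the 1,5-triazole.

On the left, the substrate has a triple bond between C6 and C7. C7 is joined to a methylene group that is linked through oxygen to the benzene ring, and C6 bears the terminal hydrogen. The azide chain of the fluorobenzyl azide runs N4, N5, N2, and N4 bears the benzylic carbon. On the right, C6-N2 and C7-N4 are new bonds, and the triazole ring holds C6, C7, N4, N5 and N2. The sugar and the chloroindole stand unchanged on both sides.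

What barrier would someone expect from these structures? The forecaster had the drawings, the bonds that change, the method and what was asked, but no number. The forecaster reasoned that the sugar and indole framework would act mainly as a spectator. It expected the oxygen near the alkyne to help only a little. The forecaster thought the barrier would come mostly from bending both the azide and the alkyne. It argued that attraction between the partners would be partly lost at the saddle point, and that this would add to the barrier. It also expected a penalty where the two substituents would meet.

How close should the new bonds be at the transition state? The forecaster judged that C6 and N2 would be the unhindered pair. It pictured this pair as the closer contact. The forecaster reasoned that C7 and N4 would bear both substituents and would meet repulsion. It expected the substituted nitrogen to be slower to engage, so that contact should be the longer one.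

How high is the barrier? The origin of the coordinates and energies is OrbMol v2, which is a neural network potential. The potential was fitted to ωB97M-V with def2-TZVPD. Energies and geometries both carry a correction from a small network taught on related steps at the potential's target DFT level. Gas-phase electronic energy is meant, measured from the two partners' complex. The calculation arrives at an activation barrier of 22.3 kcal/mol. The blind forecast of 24.0 kcal/mol for the barrier was 1.7 kcal/mol too high. The start is one located arrangement of the partners, in one conformer, which need not be the lowest.

And the energy of the whole step? The step as drawn comes with an energy change of -71.2 kcal/mol between the minima at either end.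

What do the changing bonds look like at the transition state? Bond orders (Wiberg) and charges are those of GFN2-xTB. The two new contacts show a bond order of 0.29 for C6-N2 in the transition state and a bond order of 0.24 for C7-N4. The alkyne carries a bond order of 2.58 for C6-C7. Along the azide chain stand a bond order of 1.47 for N4-N5 and a bond order of 2.06 for N5-N2.

How is charge shared between the partners? The substrate has given up electron density at the transition state, and the fluorobenzyl azide has taken up electron density at the transition state.

How long are the new bonds? In the triazole ring they measure a C6-N2 distance of 1.36 Å at the product end of the path and a C7-N4 distance of 1.35 Å in the path's last minimum. The saddle point itself shows C6-N2 measuring 2.11 Å in the transition state. The guess of 2.03 Å for C6-N2 ended up 0.08 Å too short. The other new bond stands at a C7-N4 distance of 2.17 Å at the saddle point. The guess of 2.27 Å for C7-N4 lay 0.10 Å too long.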